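`Cl[C:4]([CH2:3][O:9][CH:1]=[CH2:5])=[CH2:2]`

I start with the ring. Six atoms take part: C1, O9, C3, C4, C2 and C5. I write the reactant with its labels, `Cl[C:4]([CH2:3][O:9][CH:1]=[CH2:5])=[CH2:2]`, and the product beside it, `Cl[C:4](=[CH2:3])[CH2:2][CH2:5][CH:1]=[O:9]`. In the reactant five of the six links of that ring exist. C1 is bonded to O9, O9 to C3, C3 to C4, C4 to C2, and C5 to C1. The gap lies between C5 and C2, the two methylene ends. The chlorine sits on C4 and stays there on both sides.

Now I list the changes. C5-C2 forms. O9-C3 breaks. C1-O9 rises to a double bond, and C1 ends as the carbon of an aldehyde. C3-C4 rises to a double bond. C5-C1 drops to a single bond. C4-C2 drops to a single bond. Six bonds, one around each edge of the ring. The calculation gives the ring at the transition state the boat shape.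

My questions are these. Where on the path does the transition state lie? How long are C5-C2 and O9-C3 there, and what are their bond orders? Do the bonds change in one go or in separate stages? How high is the climb?

I need conventions before any number. On the quantities for the bonds, the charges are IAO charges and the bond orders are of Wiberg's kind, in the IAO basis. On the energies, energies are given in electronic energy at B3LYP-D3(BJ)/def2-SVP in the gas phase, unless something else is named, and a barrier is counted from the minimum at the reactant end of the path.

I take the question of stages at once, and the calculation gives a plain reply: along the path the bonds change in one stage. That leaves one summit to find. As for its place, the transition state comes at 42% of the stretch of the path in which the bonds change. I also want a verdict on its character, and judged by how far the bond changes have come, the transition state is central.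

So I go to that point and look at the two ends of the gap, C5 and C2, and at the link from the oxygen to its methylene carbon. The calculation gives the following state of the molecule: 42% into the stretch of the path in which the bonds change, the electronic energy at B3LYP-D3(BJ)/def2-SVP in the gas phase stands at 30.4 kcal/mol above the minimum at the reactant end of the path; C5-C2 is 2.35 Å long (bond order 0.32), O9-C3 is 1.90 Å long (0.45).

That energy is the top of the path. I write it down as the climb: the calculation gives a barrier of 30.4 kcal/mol in electronic energy above the minimum at the reactant end of the path at B3LYP-D3(BJ)/def2-SVP in the gas phase. A second level on the same geometry gives a barrier of 36.4 kcal/mol in electronic energy above the minimum at the reactant end of the path at M06-2X/def2-TZVP//B3LYP-D3(BJ)/def2-SVP in the gas phase.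

Each of the two sigma bonds also has a mark of its own on the path. For the new bond, C5-C2 reaches half of its change at 54% of the stretch of the path in which the bonds change. For the one to oxygen, O9-C3 reaches half of its change at 40% of that stretch.

I move on, past the summit, toward the product end. What do I look at there? The same two distances again, and the energy that remains. The calculation puts the molecule here: 73% into the stretch of the path in which the bonds change, the electronic energy at B3LYP-D3(BJ)/def2-SVP in the gas phase stands at 18.0 kcal/mol above the minimum at the reactant end of the path; C5-C2 is 1.98 Å long (bond order 0.74), O9-C3 is 2.19 Å long (0.12).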